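`[CH2:6]=[O+:3][O-:9].CC(=O)c1ccc([CH:7]=[CH2:8])cc1>>CC(=O)c1ccc([C@@H:7]2[O:9][O:3][CH2:6][CH2:8]2)cc1`

`[CH2:6]=[O+:3][O-:9].C1CC1[CH:7]=[CH2:8]>>C1CC1[C@H:7]1[O:9][O:3][CH2:6][CH2:8]1`

The two reactions shown share their class: either one, taken from left to right as drawn, is a 1,3-dipolar cycloaddition of a carbonyl oxide to an alkene.

Both reactions have the same carbonyl oxide on the left-hand side: C6 is double-bonded to O3, O3 is singly bonded to O9, O3 carries a plus charge and O9 a minus charge. Beside it stands an alkene with a double bond between C7 and C8, where C8 is a bare methylene end and C7 carries one hydrogen and the group. The right-hand side of each reaction is one neutral molecule, a five-membered ring that runs C7, O9, O3, C6, C8 and back to C7. Two bonds are new on that side: C6-C8 forms and O9-C7 forms. C6-O3 drops to a single bond, C8-C7 drops to a single bond, and the charges on O3 and O9 are gone.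

The one change between the reactions is the group on C7. In the 4-acetylphenyl member it is a benzene ring joined to C7 through one ring carbon, with an acetyl group on the ring carbon opposite. In the cyclopropyl member it is a three-membered carbon ring joined to C7 through one of its carbons. On both sides of both reactions, this group sits directly on C7, an atom whose bonds change.

Structures are not part of the comparison: reactants and products are those of B3LYP-D3(BJ)/def2-SVP, and so are the harmonic frequencies; only the kind of energy changes; level and medium stay B3LYP-D3(BJ)/def2-SVP and the gas phase; lower means more negative or less positive, and a lower member is named only where the two differ by more than 1.0 kcal/mol; one definition serves both members: right-hand side less left-hand side, taken between the separate, relaxed molecules of the two sides; free energy is meant at 298.15 K, with each molecule as an ideal gas at 1 atm; both reactions join two molecules into one; the entropy lost with the free motion of two molecules enters only the free energy, with a plus sign.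

The 4-acetylphenyl member has a reaction energy of -65.9 kcal/mol in electronic energy, the cyclopropyl member one of -69.2 kcal/mol; the cyclopropyl member's reaction energy is the lower of the two, by 3.3 kcal/mol.

In free energy the 4-acetylphenyl member shows a reaction energy of -48.3 kcal/mol, the cyclopropyl member one of -50.9 kcal/mol: a difference of 2.6 kcal/mol, and the cyclopropyl member lies lower.

Subtracting the 4-acetylphenyl member's reaction energy from the cyclopropyl member's gives the energy of a formal exchange: the cyclopropyl member's reaction forwards, the 4-acetylphenyl member's backwards.

The step from electronic energy to free energy changes the reaction energy of the 4-acetylphenyl member by +17.6 kcal/mol and that of the cyclopropyl member by +18.3 kcal/mol; the difference between the two changes by 0.7 kcal/mol, from -3.3 kcal/mol to -2.6 kcal/mol.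

Within the class (196 counted pairs from 175 reactions), a reaction energy shifts by 17.9 kcal/mol in the median, a difference by 0.4 kcal/mol (sizes only); eight in ten differences change by 0.8 kcal/mol at most; for the 136 pairs that can be ranked in electronic energy, the ranking in free energy is the same in 121, reversed in none and too close to call in 15; this pair was itself counted.

If a further pair from the class is to be judged, take the difference as it stands in electronic energy and use that value in free energy: eight pairs out of ten stay within 0.8 kcal/mol; the lower member stays the lower in 121 of 136 pairs that can be ranked; single reaction energies are shifted at least twice as much, 17.9 kcal/mol against 0.4 kcal/mol in the median; the counts compare one setting with the other and give no verdict on the harmonic treatment.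

Held against that rule, this pair's difference changes by 0.7 kcal/mol, within the rule's 0.8 kcal/mol; the ranking is the same both times: the cyclopropyl member lies lower in electronic energy and in free energy.

How often such an estimate holds was counted on some computed cases of the class; for further cases it may hold less often.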